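As drawn in `CO[C:6](=O)[C@@:8]1(C)[CH:7]=[CH:1][C:3](c2cccc(F)c2)=[CH:2]1>>CO[C:6](=O)[C@H:2]1[C:8](C)=[CH:7][CH:1]=[C:3]1c1cccc(F)c1`, the ring carbon C8 of the reactant bears a methyl group and a methyl ester group, whose carbonyl carbon is C6. The ring neighbours of C8 are C7 and C2, and each of these carries one hydrogen. C2 is joined to C3, and C3 bears a phenyl ring with a fluorine atom at a meta position. C1, with one hydrogen, links C3 to C7. Both molecules hold a five-membered carbon ring, with its atoms in the same sequence: C8, C7, C1, C3, C2. In the reactant, C1-C7 and C2-C3 are the double bonds of that ring.

As drawn, from left to right, this step is a [1,5]-sigmatropic shift of an acyl group around a cyclopentadiene ring.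

The ester group changes its place on the ring: C6 starts on C8 and ends on C2, the ring neighbour of C8. One bond forms, C6-C2, and one breaks, C6-C8. C6 keeps its methoxy group and its carbonyl oxygen throughout. The double bonds of the ring change places as well. C8-C7 rises to a double bond, and C3-C1 rises to a double bond, while C2-C3 drops to a single bond and C1-C7 drops to a single bond.

The product is `CO[C:6](=O)[C@H:2]1[C:8](C)=[CH:7][CH:1]=[C:3]1c1cccc(F)c1`. Its C2 bears the ester group and keeps its hydrogen, and the ring neighbours of C2 are C8 and C3. The methyl group stays on C8, and the fluorophenyl group stays on C3. The atom that receives the ester group therefore stands directly beside the ring carbon with the aryl group and beside the ring carbon with the methyl group. In the reactant, C8 has four carbon neighbours; in the product, C2 has three carbon neighbours and one hydrogen. Each of these two atoms is the one stereocentre of its molecule as drawn.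

How far a bond has come means the share that it has made of its change in Wiberg bond order between the path's two ends; energies are electronic, at B3LYP-D3(BJ)/def2-SVP, in the gas phase, counted from the minimum at the reactant end of the path. The step has a barrier of 26.3 kcal/mol and a reaction energy of -6.3 kcal/mol. At the saddle point C6-C2 measures 1.83 Å (bond order 0.46) and C6-C8 measures 1.84 Å (bond order 0.47). On the mean the two forming and breaking bonds have come 49% of their way at the saddle point; the 138 steps of its class computed alike show a median of 50%, eight of ten between 48% and 52%: this step lies at the lower edge of that span, within a point of its end. Halved at the median of their reaction energies, -1.4 kcal/mol, these steps show a median of 49% at the saddle points of the half with the lower reaction energies and of 51% in the other half: in this class the bonds have come less far at the saddle points of the steps with the lower reaction energies; this step is of the half with the lower reaction energies. Three classes, computed alike and ordered by their median reaction energies, each with that median and, behind it, the median of how far the bonds have come at its saddle points: a 1,3-dipolar cycloaddition of a nitrile ylide to an imine, 31 steps: -57.1 kcal/mol, 26%; a hetero-Diels-Alder reaction of a heterodiene with an alkene, 153 steps: -28.7 kcal/mol, 36%; this step's class, 138 steps: -1.4 kcal/mol, 50%. On a next step of this step's class allow for 2 points to either side of the class's median: eight of ten or more of its steps lie within that; less far the lower that next step's reaction energy.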